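Reacting atoms first. On the alkene `COC[C:8](C)=[CH2:7]`, C8 bears a methyl group and a methoxymethyl group, while C7 is a methylene end with two hydrogens. On the diazo side, `[CH2:1]=[N+:5]=[N-:6]`, C1 bears two hydrogens, N5 has the formal positive charge and N6, the terminal nitrogen, the formal negative one. The product is `COC[C@:8]1(C)[CH2:1][N:5]=[N:6][CH2:7]1`. The step drawn here, read from left to right, is a 1,3-dipolar cycloaddition of a diazo compound to an alkene.

Two new bonds stand on the product side: C1-C8 forms between the diazo carbon and the substituted alkene carbon, and N6-C7 forms between the terminal nitrogen and the methylene end. No bond breaks outright. C1-N5 drops to a single bond, and C8-C7 drops to a single bond as well. The product is a neutral five-membered ring, running C1, N5, N6, C7, C8, with a double bond between the two nitrogens.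

Reaction energies are differences between the separate, relaxed molecules of the two sides; the two levels differ in how the energy is computed, not in the structures: the geometries are those of B3LYP-D3(BJ)/def2-SVP; the comparison is of electronic energies in the gas phase. This step's reaction energy is -33.4 kcal/mol at B3LYP-D3(BJ)/def2-SVP and -28.7 kcal/mol at B3LYP-D3(BJ)/def2-TZVP; that is a shift of +4.7 kcal/mol. Over 719 counted steps of this class, the same change of level shifts the reaction energy by +4.7 kcal/mol in the median, by +3.8 kcal/mol to +6.3 kcal/mol in eight of ten; this step, one of those counted, lies inside that span. On a further step of the class, the estimate of the reaction energy at B3LYP-D3(BJ)/def2-TZVP is the value at B3LYP-D3(BJ)/def2-SVP plus 4.7 kcal/mol, usually to within 1.6 kcal/mol, as far as that span reaches from the median; what the margin covers is the shift's spread among the counted steps, not the error of either level. On this step -33.4 kcal/mol plus 4.7 kcal/mol gives -28.7 kcal/mol, which is the value computed at B3LYP-D3(BJ)/def2-TZVP to the tenth.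

How often such an estimate holds was counted on some computed cases of the class; for further cases it may hold less often.

With the geometries unchanged, a better level, ωB97M-V/def2-TZVP, gives this step a reaction energy of -38.4 kcal/mol.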